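The case is drawn as `N#Cc1sc2ncn[c:1]([Cl:3])c2c1-c1ccc(Cl)cc1.c1cc[n-:2]c1>>N#Cc1sc2ncn[c:1](-[n:2]3cccc3)c2c1-c1ccc(Cl)cc1.[Cl-:3]`. In the substrate, C1 carries Cl3 and stands in a six-membered ring that holds two nitrogens. One of those nitrogens is bonded directly to C1; the other neighbour of C1 is a ring-fusion carbon, shared with a five-membered ring that contains sulfur. The carbon next to that fusion carbon in the sulfur ring bears a chlorophenyl group, and the remaining carbon beside the sulfur bears a cyano group. The chlorine on the phenyl ring is unchanged in the product. The pyrrolide is a five-membered ring whose nitrogen, N2, carries the formal negative charge. The step is an attack of an anion on an aromatic carbon that carries a halogen. Two bond changes are required: C1-N2 forms and C1-Cl3 breaks.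

What, then, do the two bonds look like at the transition state, and how does that picture compare with the two sides of the reaction? The reactant side has C1-Cl3 of length 1.73 Å at the reactant end of the path. The transition state shows C1-N2 of length 2.23 Å and C1-Cl3 at 1.75 Å at the transition state. The product has C1-N2 measuring 1.40 Å at the end of the path. Two further measures come in here: charges and Wiberg bond orders are those of GFN2-xTB. What are the bond orders of the two bonds in question? The transition state has C1-N2 with a bond order of 0.29 in the transition structure and C1-Cl3 with a bond order of 0.95. Which partner gives electrons? The pyrrolide has given up charge at the transition state, and the substrate has taken up charge at the transition state. These numbers describe a single picture, the saddle point.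

How high is the barrier, and where does the step finish? The source of the energies and coordinates is the neural network potential OrbMol v2. Next the energetics: the scale is gas-phase electronic energy, from the complex of the two partners, except where stated. The calculation puts the step at a 3.4 kcal/mol barrier. The step closes with a reaction energy that comes to -38.6 kcal/mol from the first minimum to the last, the products lying together as one complex. A single starting conformer stands behind the barrier. The potential aims to copy ωB97M-V in def2-TZVPD. A correction fitted to DFT on like steps lowered the energy of the saddle point by three tenths of a kcal/mol.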